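I start with what is drawn. The reactant is `C[C@@H:6]1[N:5]=[N:7][CH2:2][CH:1]=[C:4]1Oc1ccccc1`, a single ring of six atoms: two nitrogens and four carbons. A methyl group sits on C6, next to N5. A phenoxy group sits on C4, the ring neighbour of C6. C2 is a methylene next to N7. C1 carries one hydrogen and stands between C2 and C4. N5 and N7 share a double bond.

Now the bonds. I commit: C6-N5 breaks and C2-N7 breaks. N7-N5 rises to a triple bond, and dinitrogen leaves. C6-C4 rises to a double bond. C1-C2 rises to a double bond. C4-C1 drops to a single bond. The four carbons remain as a diene, with the phenoxy group on C4 and the methyl group on C6.

Here is the fork. Both paths change the same bonds. What differs is the geometry at C6-C4. One path gives the Z-alkene, `C=C/C(=C/C)Oc1ccccc1`. The other gives the E-alkene, `C=C/C(=C\C)Oc1ccccc1`. Each also gives dinitrogen. I call them the Z-alkene path and the E-alkene path.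

What would one expect from the structures alone? The forecaster reasoned that the methyl group on C6 would decide the matter. The forecaster reasoned that a pseudo-equatorial methyl would swing outward and end cis to the phenoxy group on the Z-alkene path. The forecaster reasoned that a pseudo-axial methyl would be forced inward toward C1 on the E-alkene path. It mistakenly thought that this inward methyl would be pushed against the hydrogen on C1 as C6 flattened; in fact that hydrogen points outward, and an inward methyl faces the inner hydrogen on C2. The forecaster judged that the outward methyl would meet only a mild contact with the phenoxy oxygen. The forecaster expected that the Z-alkene path would have the lower barrier, and that the gap between the two would be clear.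

Energies are given in electronic energy at ωB97M-V/def2-TZVP//B3LYP-D3(BJ)/def2-SVP in the gas phase, unless something else is named, and a barrier is counted from the reactant at its lowest located minimum. The blind forecast that the Z-alkene path would have the lower barrier holds: the barrier in electronic energy above the reactant at its lowest located minimum at ωB97M-V/def2-TZVP//B3LYP-D3(BJ)/def2-SVP in the gas phase on the Z-alkene path, 12.0 kcal/mol, is lower than that on the E-alkene path, 16.3 kcal/mol. On the size of the gap, the blind forecast of 2.0 kcal/mol for the gap by which the Z-alkene path would lie below the other, both barriers taken in electronic energy above the reactant at its lowest located minimum at ωB97M-V/def2-TZVP//B3LYP-D3(BJ)/def2-SVP in the gas phase, came out 2.3 kcal/mol too small.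

I set the two paths side by side: the barrier in electronic energy above the reactant at its lowest located minimum at ωB97M-V/def2-TZVP//B3LYP-D3(BJ)/def2-SVP in the gas phase of the Z-alkene path lies 4.3 kcal/mol below that of the E-alkene path. With that, the Z-alkene path is favoured over the E-alkene path, of the paths computed.

What sets the two transition states apart? I go to the bonds. Bond orders are Wiberg bond orders in the IAO basis and charges are IAO charges, at B3LYP-D3(BJ)/def2-SVP. Next I ask how the two breaking bonds share their change at each transition state. The synchronicity at the Z-alkene transition state, 0.93, is smaller than that at the E-alkene transition state, 0.99. For the E-alkene path I check C6-N5 against C2-N7: C6-N5 and C2-N7 are about equally far along at the E-alkene transition state.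

Then I compare how far the breaking bonds have come and where the charge sits. The two paths are about the same in the mean share of their change in bond order that the two breaking bonds have made, the charge on C6, the charge on C2, the charge on N7 and the charge on N5, all at the transition state.

I turn to the two ends of the paths, each a diene with dinitrogen. The reaction energy in electronic energy between the separate, relaxed molecules of the two sides at ωB97M-V/def2-TZVP//B3LYP-D3(BJ)/def2-SVP in the gas phase on the E-alkene path, -35.9 kcal/mol, is higher than that on the Z-alkene path, -37.8 kcal/mol.

One more pair of barriers remains. The barrier in electronic energy above the reactant at its lowest located minimum at B3LYP-D3(BJ)/def2-SVP in the gas phase on the E-alkene path, 12.3 kcal/mol, is higher than that on the Z-alkene path, 8.1 kcal/mol.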